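`COC(OC)[C:4](=[O:8])/[CH:7]=[C:6](/C)[O:1][CH:5]=O`

Let us start with what sits on the board, and take it unhurriedly. C4 bears the ketone oxygen O8 and a dimethoxymethyl group. C6 bears a methyl group and the oxygen O1, and C7 links C4 to C6 with its double bond to C6. O1 carries a formyl group, whose carbon is C5. Here is the step as drawn: `COC(OC)[C:4](=[O:8])/[CH:7]=[C:6](/C)[O:1][CH:5]=O>>COC(OC)/[C:4]([O:8][CH:5]=O)=[CH:7]/[C:6](C)=[O:1]`. On the right-hand side the formyl group sits on O8, and O1 has become the ketone oxygen on C6. So O8-C5 forms and O1-C5 breaks. C5 keeps its own carbonyl oxygen and its hydrogen on both sides. Around the chain we can read the rest off the drawing: C4-C7 rises to a double bond, C6-O1 rises to a double bond, O8-C4 drops to a single bond, and C7-C6 drops to a single bond.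

The step drawn here, read from left to right, is a 1,5-shift of an acyl group between the two oxygens of an enol ester of a 1,3-dicarbonyl compound.

What would we say from the drawing alone? The forecaster expected bonding at C5 to begin readily. The forecaster reasoned that the shift of the pi system would tie the making and the breaking at C5 to each other. It expected the two bond changes to run together, in a single stage. The forecaster judged the two ends of the system to be electronically close, so it expected the transition state near the midpoint of the path. The forecaster argued that the cyclic transition state would give up part of the conjugation, and it expected the barrier to carry that cost.

Now we turn to the calculation, and we fix its terms. The level is B3LYP-D3(BJ)/def2-SVP in the gas phase, the energies are given in electronic energy and a barrier is counted from the minimum at the reactant end of the path, unless something else is named. Charges are IAO charges and bond orders are Wiberg bond orders in the IAO basis.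

We put our finger on O8-C5 and O1-C5 and walk along the path: 24% into the stretch of the path in which the bonds change, the electronic energy at B3LYP-D3(BJ)/def2-SVP in the gas phase stands at 4.9 kcal/mol above the minimum at the reactant end of the path; O8-C5 is 2.07 Å long (bond order 0.17), O1-C5 is 1.43 Å long (0.87).

Where does the transition state lie? The blind forecast that the transition state would be central holds: judged by how far the bond changes have come at the transition state, 49% on average (under 40% early, over 60% late), the transition state is central; the per cent of the stretch says where it lies on the way, which is another measure.

How high is the pass? The calculation gives a barrier that comes to 11.6 kcal/mol above the minimum at the reactant end of the path, in electronic energy at ωB97M-V/def2-TZVP//B3LYP-D3(BJ)/def2-SVP in the gas phase. The path itself has a barrier that comes to 10.5 kcal/mol above the minimum at the reactant end of the path, in electronic energy at B3LYP-D3(BJ)/def2-SVP in the gas phase. The blind forecast of 30.0 kcal/mol for the barrier in electronic energy above the minimum at the reactant end of the path at B3LYP-D3(BJ)/def2-SVP in the gas phase turned out 19.5 kcal/mol too high.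

And do O8-C5 and O1-C5 change together or one after the other? O8-C5 reaches half of its change at 49% of the stretch of the path in which the bonds change, and O1-C5 reaches half of its change at 52% of that stretch. At the saddle point itself, at the transition state, O8-C5 and O1-C5 are about equally far along. On the sequence, the blind forecast that the two bonds would change together along the path is left without a verdict here.

Now the shape of the whole path. The forecast that the path would run in one stage holds: along the path the bonds change in one stage.

We come back to O8-C5 and O1-C5 on the other side of the pass: 98% into the stretch of the path in which the bonds change, the electronic energy at B3LYP-D3(BJ)/def2-SVP in the gas phase stands at 0.6 kcal/mol above the minimum at the reactant end of the path; O8-C5 is 1.39 Å long (bond order 0.96), O1-C5 is 2.38 Å long (0.07). At 98% of that stretch the path is not yet at its end: the energy there lies 2.0 kcal/mol above the minimum at the product end of the path. The step has a reaction energy that comes to -1.4 kcal/mol between the minima at the two ends of the path, in electronic energy at B3LYP-D3(BJ)/def2-SVP in the gas phase.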